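Student: Which bonds have to be made and broken in `CC(C)(C1CC1)[C:6]#[CH:8].C1CO[BH:4]O1>>CC(C)(C1CC1)/[CH:6]=[CH:8]/[B:4]1OCCO1`, and what stands on each side of the arrow?

Tutor: C8-B4 and C6-H4 have to be made, and B4-H4 has to be broken. As drawn, from left to right, this step is a hydroboration of an alkyne by a free monomeric borane, boron and hydrogen adding to one side over four centres. Start on the left with the alkyne `[CH:8]#[C:6]C(C)(C)C1CC1`. Its triple bond joins C6 and C8. C8 is the terminal carbon and bears one hydrogen. C6 bears a carbon that carries two methyl groups and a cyclopropyl ring. The borane `[BH:4]1OCCO1` is a ring of five atoms: one boron, two oxygens and two methylene carbons. On the left, B4 is bonded to the two oxygens and to H4. On the right stands a single molecule, the alkene `CC(C)(/[CH:6]=[CH:8]/[B:4]1OCCO1)C1CC1`. H4 passes from B4 to C6. In this product, B4 is bonded to the two oxygens and to C8, and C8 bears B4 and one hydrogen. C6 and C8 are joined by a double bond. Across it, the carbon bearing the two methyl groups and the boron ring stand trans, as drawn. All energies are electronic energies in the gas phase; the geometries come from B3LYP-D3(BJ)/def2-SVP and stay the same at both levels; reaction energies are differences between the separate, relaxed molecules of the two sides. At M06-2X/def2-TZVP this step's reaction energy is -45.9 kcal/mol; at ωB97M-V/def2-TZVP it is -48.1 kcal/mol, a shift of -2.2 kcal/mol. Among the 155 steps counted for this class, the same change of level shifts the reaction energy by -1.9 kcal/mol in the median, by -2.3 kcal/mol to -1.5 kcal/mol in eight of ten; this step is among those counted and lies inside that span. For a further step of this class, the class's rule gives that step's reaction energy at ωB97M-V/def2-TZVP as the one at M06-2X/def2-TZVP less 1.9 kcal/mol, give or take 0.4 kcal/mol, as far as that span reaches from the median; what the margin covers is the shift's spread among the counted steps, not the error of either level. Worked on this step, -45.9 kcal/mol less 1.9 kcal/mol makes -47.8 kcal/mol; the calculation at ωB97M-V/def2-TZVP has -48.1 kcal/mol, 0.3 kcal/mol away, inside the margin; if the 1.9 kcal/mol is left out, the gap comes to 2.2 kcal/mol.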